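A: Start at the reactant end, with every bond as drawn. The molecule is `[H]/N=[CH:6]\[CH:3](O)[C:9](C)=[O:1]`. C3 carries a hydroxyl group and sits between two unsaturated carbons: C6 of the imine on one side, C9 of the methyl ketone on the other. O1 is the ketone oxygen on C9.

B: And the product?

A: It is `[H]/N=[CH:6]\[O:1]/[C:9](C)=[CH:3]/O`. The imine carbon is now attached to O1. So C6-O1 forms and C6-C3 breaks. In the drawings C9-C3 rises to a double bond and C9-O1 drops to a single bond. The imine carbon migrates from carbon to oxygen across the C3, C9, O1 unit.

B: Then the reacting atoms are C6, C3, C9 and O1, a ring of four atoms at the transition state. What do you want to know?

A: Three things. Where on the path does the transition state lie? Do the bonds change in one go or in separate stages? How high is the barrier?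

B: Conventions, please, ahead of any number.

A: For the energies, the level is B3LYP-D3(BJ)/def2-SVP in the gas phase and the energies are given in electronic energy, unless something else is named; a barrier is counted from the minimum at the reactant end of the path. For the bonding, bond orders are Wiberg bond orders in the IAO basis.

B: Good. Take a point at the start of the stretch. I want to see the distance from C6 to the oxygen it has to reach, and the state of its bond to C3.

A: In the calculation, at 1% of the stretch of the path in which the bonds change the electronic energy at B3LYP-D3(BJ)/def2-SVP in the gas phase is 23.8 kcal/mol above the minimum at the reactant end of the path, with C6-O1 at 2.32 Å (bond order 0.04), C6-C3 at 1.67 Å (0.88).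

B: Now the question of stages.

A: Along the path the bonds change in one stage. For each of the two bonds at C6 there is also a midpoint. C6-C3 reaches half of its change at 50% of the stretch of the path in which the bonds change, and C6-O1 reaches half of its change at 60% of that stretch.

B: I leave those two as they stand. Where is the saddle point?

A: The transition state lies at 56% of that stretch. Also, judged by how far the bond changes have come, the transition state is central.

B: Then go beyond it, onto the product side. The same two contacts at C6 are what to watch.

A: On that side, at 74% of the stretch of the path in which the bonds change the electronic energy at B3LYP-D3(BJ)/def2-SVP in the gas phase is 50.1 kcal/mol above the minimum at the reactant end of the path, with C6-O1 at 1.64 Å (bond order 0.76), C6-C3 at 2.24 Å (0.13).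

B: That leaves the height of the top itself. What does the migration of C6 cost?

A: The computed path has a barrier of 62.3 kcal/mol in electronic energy above the minimum at the reactant end of the path at B3LYP-D3(BJ)/def2-SVP in the gas phase.

B: Is there a second energy on the same geometries?

A: Yes, the single-point calculation yields a barrier of 65.8 kcal/mol in electronic energy above the minimum at the reactant end of the path at ωB97M-V/def2-TZVP//B3LYP-D3(BJ)/def2-SVP in the gas phase.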